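Two bonds have to be made and one has to be broken in `[F:3][C:5][Cl:4].C[SiH:8](C)c1ccc(Cl)cc1>>C[Si:8](C)(c1ccc(Cl)cc1)[C@@H:5]([F:3])[Cl:4]`: C5-Si8 and C5-H8 form, and Si8-H8 breaks. As drawn, from left to right, this step is an insertion of a singlet carbene into the Si-H bond of a hydrosilane.

We take the drawing slowly, one partner at a time. In `[F:3][C:5][Cl:4]`, C5 carries two atoms, F3 and Cl4, and has no hydrogen. In `C[SiH:8](C)c1ccc(Cl)cc1`, Si8 carries two methyl groups, a chlorophenyl ring and H8, the one hydrogen on silicon. Now we read the other side of the arrow, `C[Si:8](C)(c1ccc(Cl)cc1)[C@@H:5]([F:3])[Cl:4]`. There C5 has four neighbours: F3, Cl4, the former H8 and Si8. Si8 still holds its two methyl groups and its ring, and C5 stands where H8 stood. So H8 passes from silicon to carbon, and the carbon that receives it is also the one that becomes bonded to silicon.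

What stays open for us on this board is where the transition state lies, how high it stands, and whether it counts as early or late. We need to agree on our terms, and we write them up now: unless something else is named, barriers are counted from the complex of the two partners and given in electronic energy, in the gas phase, at B3LYP-D3(BJ)/def2-SVP. For the bonds we add this: the bond orders are of Wiberg's kind, in the IAO basis and the charges are IAO charges.

Let us follow the path from the reactant end and keep our eyes on C5-Si8, C5-H8 and Si8-H8: at 26% of the stretch of the path in which the bonds change, the electronic energy at B3LYP-D3(BJ)/def2-SVP in the gas phase is 3.4 kcal/mol above the complex of the two partners, with C5-Si8 at 2.73 Å (bond order 0.12), C5-H8 at 2.07 Å (0.11), Si8-H8 at 1.50 Å (0.80).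

We stay with these same three bonds and move on to the saddle point. Where does the transition state lie? The transition state lies at 61% of the stretch of the path in which the bonds change. How high does it stand? In the calculation the climb comes out as a 6.0 kcal/mol barrier at B3LYP-D3(BJ)/def2-SVP in the gas phase, in electronic energy, above the complex of the two partners. Right beside it stands a 6.6 kcal/mol barrier at ωB97M-V/def2-TZVP//B3LYP-D3(BJ)/def2-SVP in the gas phase, in electronic energy, above the complex of the two partners.

Is this transition state early or late? Early or late is judged here by the bond orders: on average the three forming and breaking bonds have come 36% of their way at the transition state (early under 40%, late over 60%), which makes it early; the place on the way, in per cent of the stretch, is a second measure. Along the path the bonds change in one stage.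

We turn once more to C5-Si8, C5-H8 and Si8-H8, now at the far side of the saddle point: at 99% of the stretch of the path in which the bonds change, the electronic energy at B3LYP-D3(BJ)/def2-SVP in the gas phase is 27.2 kcal/mol below the complex of the two partners, with C5-Si8 at 2.02 Å (bond order 0.74), C5-H8 at 1.12 Å (0.91), Si8-H8 at 2.14 Å (0.04). The point at 99% of that stretch is not the path's end: its energy stands 43.9 kcal/mol above the minimum at the product end of the path. The calculation gives a reaction energy of -71.1 kcal/mol at B3LYP-D3(BJ)/def2-SVP in the gas phase, in electronic energy, between the minima at the two ends of the path.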